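Before the calculation is asked anything, the drawing has to be read, since the drawing is the one thing here that needs no trust. The cyclopropyl member is drawn as `C/[N:3]=[CH:7]/[O:8][c:6]1ncc(C2CC2)cn1>>C[N:3]([CH:7]=[O:8])[c:6]1ncc(C2CC2)cn1`. On the left, C6 is a carbon of a pyrimidine ring and stands between the two ring nitrogens. It carries O8, O8 carries C7, and C7 is joined by a double bond to N3, which bears a methyl group. On the right, N3 has three neighbours: C6, C7 and that methyl group, while C7 holds O8 as a carbonyl oxygen. The drawing therefore fixes what has to change: C6-N3 forms, C6-O8 breaks, O8-C7 rises to a double bond and C7-N3 drops to a single bond. The ring moves from O8 to N3 within one molecule.

All five members share this chain of C6, O8, C7 and N3, with the methyl group on N3. What, then, differs? One group on the ring. It sits on the carbon straight across from C6, bonded to none of the reacting atoms. Between that carbon and C6 lie, on each side, a ring carbon bearing hydrogen and a ring nitrogen.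

The groups fall into three kinds as drawn. The methyl member, `C/N=C/Oc1ncc(C)cn1`, the propyl member, `CCCc1cnc(O/C=N/C)nc1`, and the isopropyl member, `C/N=C/Oc1ncc(C(C)C)cn1`, carry open-chain alkyl groups joined through carbon. The cyclopropyl group of `C/N=C/Oc1ncc(C2CC2)cn1` is joined through carbon too, and it is a three-membered ring. The ethoxy member, `CCOc1cnc(O/C=N/C)nc1`, alone puts an oxygen on that ring carbon.

What could a group at that distance be expected to do? The forecaster pictured negative charge gathering at the transition state on the two ring nitrogens and on the carbon across from C6. The forecaster reasoned that donors into the ring should raise the barrier and that polarizable groups should lower it. It reasoned that ethoxy would be the strongest donor and would have the highest barrier. Cyclopropyl was expected to be a weaker donor than ethoxy and a stronger one than plain alkyl, and it should come next. Among the three alkyl groups the forecaster expected polarizability to decide. The forecaster argued that the larger groups would ease the charge better than methyl. Isopropyl should do this best, with propyl next and methyl last. The barriers were expected to rise in the order isopropyl, propyl, methyl, cyclopropyl, ethoxy.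

These are claims, and a claim needs a number. Before any energy can count, its terms have to be fixed: what follows is electronic energy at ωB97M-V/def2-TZVP on geometries from B3LYP-D3(BJ)/def2-SVP in the gas phase, with each barrier counted from the reactant at its lowest located minimum, wherever nothing else is named.

How high are the five barriers, and in what sequence do they stand? The blind forecast that the barriers would rise in the order the isopropyl member, the propyl member, the methyl member, the cyclopropyl member and the ethoxy member holds as far as the calculation tells them apart: in rising order of the barrier in electronic energy above the reactant at its lowest located minimum at ωB97M-V/def2-TZVP//B3LYP-D3(BJ)/def2-SVP in the gas phase: the isopropyl member, 36.6 kcal/mol, and the methyl member, 36.8 kcal/mol, and the propyl member, 36.8 kcal/mol, and the cyclopropyl member, 37.1 kcal/mol, about the same; the ethoxy member, 39.2 kcal/mol. How wide is the whole field? It covers a range of 2.6 kcal/mol between the lowest and the highest value of the barrier in electronic energy above the reactant at its lowest located minimum at ωB97M-V/def2-TZVP//B3LYP-D3(BJ)/def2-SVP in the gas phase in the series.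

A sceptic asks next what else changes from member to member, and takes one quantity at a time. The first candidate is the energy of the product measured against the reactant. In rising order of the reaction energy in electronic energy between the reactant and the product, each at its lowest located minimum at ωB97M-V/def2-TZVP//B3LYP-D3(BJ)/def2-SVP in the gas phase: the isopropyl member, -23.8 kcal/mol, and the cyclopropyl member, -23.7 kcal/mol, and the methyl member, -23.7 kcal/mol, and the propyl member, -23.6 kcal/mol, and the ethoxy member, -23.1 kcal/mol, about the same.

The second candidate is the saddle point itself. Does its place on the path move when the group changes, and what has become of the reacting bonds there? Terms come first again: the charges are IAO charges and the bond orders are of Wiberg's kind, in the IAO basis, at B3LYP-D3(BJ)/def2-SVP. The transition state is central in all five members. One word for a whole structure leaves the separate bonds open, and each of them has to be asked about. In the drawn cyclopropyl member, C6-N3 stands at 47% of its change in bond order at the transition state of the cyclopropyl member, and C6-O8 stands at 40% of its change in bond order. Turning to the member with oxygen on the ring, C6-N3 stands at 47% of its change in bond order at the transition state of the ethoxy member, and C6-O8 stands at 42% of its change in bond order.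

One question remains: what charge do the reacting atoms carry at that point, in a member with carbon on the ring and in the member with oxygen there? The isopropyl member shows C6 with a charge of 0.44 e at the transition state of the isopropyl member, O8 with a charge of -0.37 e and N3 with a charge of -0.21 e. The ethoxy member has C6 with a charge of 0.43 e at the transition state of the ethoxy member, O8 with a charge of -0.38 e and N3 with a charge of -0.21 e.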